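Begin with the drawing alone and trust nothing beyond it: `COC[CH:7]=[CH2:1].N#Cc1cccc([C:10](=[O:2])[O:5][OH:3])c1>>COC[C@@H:7]1[CH2:1][O:3]1.N#Cc1cccc([C:10]([OH:2])=[O:5])c1`. C7 carries a methoxymethyl group, while C1 is a bare methylene end of the double bond. In the other partner O3 carries H3 and is bonded to O5, and O5 sits on C10. C10 also bears O2 as a carbonyl oxygen and an aryl ring with a cyano group in the meta position. Which bonds must change? C1-O3, C7-O3 and H3-O2 form, while O3-H3 and O3-O5 break. As drawn, C1-C7 drops to a single bond, C10-O2 drops to a single bond and O5-C10 rises to a double bond.

As drawn, from left to right, this step is an epoxidation of an alkene by a peracid (the Prilezhaev reaction).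

The forecaster reasoned that the ether oxygen one carbon from C7 should make the alkene a poorer nucleophile. The forecaster reasoned that the cyano group should make O3 more electrophilic. The forecaster judged that the two effects would largely offset, and it guessed the barrier from that balance. The forecaster reasoned that positive charge should develop on the more substituted carbon, so C1-O3 should change before C7-O3. The forecaster expected a central transition state, with O3-O5 stretched and both carbon-oxygen bonds partly made. The forecaster expected two stages on the descent, with ring closure first and the shift of H3 from O3 to O2 second.

The energies need a convention first: barriers are counted from the complex of the two partners; unless something else is named they are given in electronic energy, in the gas phase, at B3LYP-D3(BJ)/def2-SVP. The bonds need one too: bond orders are Wiberg bond orders in the IAO basis.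

How far does O3 stand from C1 and C7 at the first point worth inspecting? At 5% of the stretch of the path in which the bonds change the electronic energy at B3LYP-D3(BJ)/def2-SVP in the gas phase is 10.2 kcal/mol above the complex of the two partners, with C1-O3 at 2.39 Å (bond order 0.07), C7-O3 at 2.44 Å (0.06), H3-O2 at 1.74 Å (0.10), O3-H3 at 0.99 Å (0.75), O3-O5 at 1.51 Å (0.88).

Where, on this stretch, does the transition state lie? The transition state comes at 36% of the stretch of the path in which the bonds change. On its character by bond order, the blind forecast that the transition state would be central does not hold: the several forming and breaking bonds have made 26% of their change in bond order at the transition state, on average: by that measure (under 40% early, over 60% late) it is early; where it lies on the way, in per cent of the stretch, is another measure.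

And how high is the pass? The calculation gives a barrier of 25.6 kcal/mol in electronic energy above the complex of the two partners at ωB97M-V/def2-TZVP//B3LYP-D3(BJ)/def2-SVP in the gas phase. Against that stands a barrier of 17.1 kcal/mol in electronic energy above the complex of the two partners at B3LYP-D3(BJ)/def2-SVP in the gas phase. The blind forecast of 15.0 kcal/mol for the barrier in electronic energy above the complex of the two partners at B3LYP-D3(BJ)/def2-SVP in the gas phase was 2.1 kcal/mol too low.

Do O3-O5 and O3-H3 change as a pair, or one after the other? Along the path O3-O5 changes before O3-H3. Which of the two has moved further at the transition state? At the transition state, O3-H3 is less advanced than O3-O5. And the two bonds at H3, H3-O2 and O3-H3: one after the other, or as a pair? Along the path H3-O2 and O3-H3 change together. Turning to C1-O3 and C7-O3, the blind forecast that C1-O3 would change before C7-O3 along the path has the numbers leaning for it: they put C1-O3 ahead, though not by enough on every measure for a firm call. The forecast that the path would run in two stages does not hold: the path runs in one stage.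

What remains of O3-O5 at the next point, and where does H3 stand between O3 and O2? At 73% of the stretch of the path in which the bonds change the electronic energy at B3LYP-D3(BJ)/def2-SVP in the gas phase is 1.5 kcal/mol above the complex of the two partners, with C1-O3 at 1.69 Å (bond order 0.74), C7-O3 at 1.81 Å (0.62), H3-O2 at 1.52 Å (0.26), O3-H3 at 1.10 Å (0.59), O3-O5 at 2.15 Å (0.12).

The point at 73% of that stretch is not the path's end: its energy stands 57.4 kcal/mol above the minimum at the product end of the path. The calculation finds a reaction energy in electronic energy between the minima at the two ends of the path at B3LYP-D3(BJ)/def2-SVP in the gas phase that comes to -55.9 kcal/mol.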